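In the reaction as drawn, `CC(=O)[N-:8]/[N+:3](C)=[N:4]/C.CCOC(=O)[C:2]#[CH:5]>>CCOC(=O)[C:2]1=[CH:5][N:8](C(C)=O)[N:3](C)[N:4]1C`, an acetyl group sits on N8, a methyl group on N3 and another on N4, an ethyl ester group on C2 and a single hydrogen on C5. The step drawn here, read from left to right, is a 1,3-dipolar cycloaddition of an azimine to an alkyne.

The azimine is an open chain of three nitrogen atoms, joined in the order N8, N3, N4. N8, at one end, carries the formal negative charge and is bonded to the carbonyl carbon of the acetyl group. N3, in the middle, carries the formal positive charge and is joined to N4, at the other end, by a double bond; N3-N8 is drawn as a single bond on both sides of the arrow. The molecule as a whole is neutral. The alkyne is a terminal one: C2 and C5 are joined by a triple bond, C5 is the end of the chain, and the ester carbonyl carbon is bonded directly to C2, with the ethoxy group beyond it.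

The new connections run between the two ends of the nitrogen chain and the two alkyne carbons, and N3 takes part in no new bond. Two bonds form in this step: N4-C2 joins the methyl-bearing end of the chain to the ester-bearing alkyne carbon, and N8-C5 joins the acetyl-bearing end to the hydrogen-bearing alkyne carbon. N4-N3 drops to a single bond, and C2-C5 goes from a triple to a double bond. At the saddle point the reacting atoms form a ring of five atoms. The product is a neutral five-membered ring of three nitrogen atoms and two carbon atoms, with C2-C5 as its one double bond and no formal charge on N8 or N3.

Gas phase, electronic energies, barriers from the complex of the two partners; the geometries come from B3LYP-D3(BJ)/def2-SVP. From the separated molecules this step's barrier at B3LYP-D3(BJ)/def2-SVP reads -0.2 kcal/mol: the minus sign means that the saddle point lies below them; they first bind to a complex 10.6 kcal/mol below them, and from that complex the barriers here are counted. The depth of the complex is no sharp number here: in a double-zeta basis close partners borrow each other's basis functions, and that lowers both the complex and the transition state by a few kcal/mol against the separated molecules. From B3LYP-D3(BJ)/def2-SVP to B3LYP-D3(BJ)/def2-TZVP this step's barrier goes from 10.4 kcal/mol to 12.5 kcal/mol: by +2.1 kcal/mol. Over 304 steps of the class, computed alike, that change has a median of +2.2 kcal/mol; its middle eight tenths run from +1.6 kcal/mol to +2.8 kcal/mol: this step lies inside that span. The barrier at B3LYP-D3(BJ)/def2-SVP with the class's median added came within 0.6 kcal/mol of the barrier at B3LYP-D3(BJ)/def2-TZVP in eight of ten or more of these steps: allow for as much on a next step of the class. For this step too the sum came within the allowance: 12.6 kcal/mol, 0.1 kcal/mol from its barrier at B3LYP-D3(BJ)/def2-TZVP; taken as it is, the barrier at B3LYP-D3(BJ)/def2-SVP misses that at B3LYP-D3(BJ)/def2-TZVP by 2.1 kcal/mol; this step is one of the 304 steps counted.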